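In `CC[CH2:3][O:4][NH:8]C(C)C` the methylene carbon C3 closes a propyl chain and is bonded to the oxygen O4. O4 is bonded in turn to the nitrogen N8, which carries one hydrogen and an isopropyl group. In the product `CC[CH2:3][N@H+:8]([O-:4])C(C)C` the propyl chain sits on nitrogen, N8 bears a formal positive charge and O4 a formal negative one, while the nitrogen-oxygen link is drawn on both sides. Two bonds change: C3-N8 forms and C3-O4 breaks. C3, O4 and N8 are mutually adjacent, so the reacting atoms make up a ring of three atoms at the transition state.

From the structures alone, the forecaster reasoned that a neutral ether should be more stable than a charge-separated product with no medium around it. It reasoned that such a costly reaction should push the saddle point toward the product side. The forecaster thought that a shift of an alkyl carbon across two neighbouring heteroatoms would carry an intrinsic cost of its own, and that an unactivated primary carbon would bridge poorly. The forecaster concluded that this cost and the reaction energy would combine into the barrier. The forecaster argued that C3 would have to detach from oxygen to a large extent before nitrogen could take it up. It expected a single passage with no intermediate.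

Two conventions are needed for following the path. The convention on energies is that unless something else is named, an energy here is an electronic energy at B3LYP-D3(BJ)/def2-SVP in the gas phase, and a barrier is counted from the minimum at the reactant end of the path. As for the bonds, by bond order is meant the Wiberg bond order in the IAO basis.

The place to look at the start of the stretch is the triangle of C3, O4 and N8, with both distances from carbon: 2% into the stretch of the path in which the bonds change, the electronic energy at B3LYP-D3(BJ)/def2-SVP in the gas phase stands at 34.0 kcal/mol above the minimum at the reactant end of the path; C3-N8 is 2.04 Å long (bond order 0.03), C3-O4 is 1.57 Å long (0.89). The next thing to watch is how the carbon stands between its two partners further on. In the calculation, 52% into that stretch the energy stands at 73.4 kcal/mol; C3-N8 is 1.88 Å long (bond order 0.31), C3-O4 is 1.81 Å long (0.56). Each bond has its own midpoint. For the breaking bond, C3-O4 reaches half of its change at 56% of the stretch of the path in which the bonds change. For the forming bond, C3-N8 reaches half of its change at 64% of that stretch. Where does the top of the profile lie? The computed path shows that the transition state comes at 66% of that stretch.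

Now the sequence of the two bonds. The blind forecast that C3-O4 would change before C3-N8 along the path has the numbers leaning in its favour: they put C3-O4 ahead, though not by enough on every measure for a firm call. On the position of the saddle point, the forecast that the transition state would be late does not hold: judged by how far the bond changes have come, the transition state is central. The forecast that the path would run in one stage holds: the path runs in one stage.

How high is the top? The calculation finds a 76.0 kcal/mol barrier in electronic energy above the minimum at the reactant end of the path at B3LYP-D3(BJ)/def2-SVP in the gas phase. A single-point energy on the same geometries yields a 75.2 kcal/mol barrier in electronic energy above the minimum at the reactant end of the path at ωB97M-V/def2-TZVP//B3LYP-D3(BJ)/def2-SVP in the gas phase. Regarding the height, the blind forecast of 57.0 kcal/mol for the barrier in electronic energy above the minimum at the reactant end of the path at B3LYP-D3(BJ)/def2-SVP in the gas phase lies 19.0 kcal/mol under the calculated value.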